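What sits on the reacting atoms? Start from the drawing: `[F:3][C:2][F:1].CC(C)(c1c(F)c(F)c(F)c(F)c1F)[C:9]#[CH:6]>>CC(C)(c1c(F)c(F)c(F)c(F)c1F)[C:9]1=[CH:6][C:2]1([F:3])[F:1]`. The carbene carbon C2 carries its two fluorines, F1 and F3, and meets the triple bond between C6 and C9. C6 carries a hydrogen and nothing else. C9 carries a quaternary carbon with two methyl groups and an aryl ring. C2-C6 and C2-C9 form, and the drawn product holds a three-membered ring.

Here the ring is pentafluorophenyl. Its partner, `[CH:6]#[C:9]C(C)(C)c1ccccc1`, has phenyl in the same place, and that is the one change between the two reactions. Where does the change sit? No atom that gains a bond carries it. The ring stands on the quaternary carbon, and that carbon stands on C9.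

So what would you guess from the structures alone? The forecaster reasoned that the barrier would depend on how readily the alkyne gave electron density to the empty orbital of the carbene. The forecaster reasoned that the saturated carbon would pass on only an inductive effect. The forecaster expected the pentafluorophenyl ring to drain a little electron density from C9 and C6, and it reasoned that this would make the alkyne a slightly poorer donor. The forecaster concluded that the two barriers would lie close together, with a small edge for the phenyl member.

Unless the sentence names something else, read every energy as electronic energy at ωB97M-V/def2-TZVP on geometries from B3LYP-D3(BJ)/def2-SVP in the gas phase and every barrier as measured from the separated molecules. The blind forecast that the two barriers would come out about the same does not hold: the barrier in electronic energy above the separated molecules at ωB97M-V/def2-TZVP//B3LYP-D3(BJ)/def2-SVP in the gas phase for the pentafluorophenyl member, 10.2 kcal/mol, is lower than that for the phenyl member, 12.2 kcal/mol.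

How wide is the gap? The barrier in electronic energy above the separated molecules at ωB97M-V/def2-TZVP//B3LYP-D3(BJ)/def2-SVP in the gas phase of the pentafluorophenyl member lies 2.0 kcal/mol below that of the phenyl member. The blind forecast of 0.7 kcal/mol for the gap between the two barriers in electronic energy above the separated molecules at ωB97M-V/def2-TZVP//B3LYP-D3(BJ)/def2-SVP in the gas phase came out 1.3 kcal/mol too small.

Now you can look at the two transition states, one bond at a time. The quaternary carbon stands on C9. The next bond to ask about is C2-C9, and you should read it beside C2-C6. In the phenyl member, C2-C9 at the transition state of the phenyl member, 1.96 Å, is shorter than C2-C6, 2.49 Å. In the pentafluorophenyl member, C2-C9 at the transition state of the pentafluorophenyl member, 1.95 Å, is shorter than C2-C6, 2.53 Å.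

Now take C2-C6, the bond to the carbon with the hydrogen, across the two members. Side by side, C2-C6 at the transition state of the pentafluorophenyl member, 2.53 Å, is longer than that bond at the transition state of the phenyl member, 2.49 Å.

How far have the bonds come? For this question, bond orders are Wiberg bond orders in the IAO basis, at B3LYP-D3(BJ)/def2-SVP. The two members are about the same in the C2-C9 distance, the mean share of their change in bond order that the two forming bonds have made and the synchronicity, all at the transition state.

And where on the path do these saddle points lie? The transition state is early in both members.

Where does the step end? The reaction energy in electronic energy between the separate, relaxed molecules of the two sides at ωB97M-V/def2-TZVP//B3LYP-D3(BJ)/def2-SVP in the gas phase for the phenyl member, -51.0 kcal/mol, and that for the pentafluorophenyl member, -51.5 kcal/mol, are about the same.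

Finally, set a second pair of barriers beside the pair you have seen: the barrier in electronic energy above the separated molecules at B3LYP-D3(BJ)/def2-SVP in the gas phase for the phenyl member, 5.7 kcal/mol, is higher than that for the pentafluorophenyl member, 3.1 kcal/mol.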